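Which groups sit on or next to the reacting atoms? The step as drawn is `C[C:9]1=[CH:1][CH:10]=[C:8](c2ccncc2)[CH2:4][S:6](=O)(=O)[CH2:3]1>>C[C:9](/[CH:1]=[CH:10]\[C:8](c1ccncc1)=[CH2:4])=[CH2:3].O=[S:6]=O`. The step drawn here, read from left to right, is a cheletropic loss of sulfur dioxide from a 2,7-dihydrothiepine 1,1-dioxide to a hexa-1,3,5-triene whose middle double bond is cis along the chain.

The seven-membered ring of `C[C:9]1=[CH:1][CH:10]=[C:8](c2ccncc2)[CH2:4][S:6](=O)(=O)[CH2:3]1` holds one sulfur, S6, which bears two oxygens and is joined to two methylene carbons, C3 and C4. C3 is bonded to C9, and C9 bears a methyl group. C4 is bonded to C8, and C8 bears a pyridine ring, attached through the carbon opposite the ring nitrogen. C1 and C10, each with one hydrogen, complete the ring between C9 and C8.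

Which bonds to sulfur are lost? C3-S6 breaks and C4-S6 breaks. S6 departs with its two oxygens as `O=S=O`. Neither C3 nor C4 gains a new partner, and the ring is open.

What is new in the open chain `[CH2:3]=[C:9](C)/[CH:1]=[CH:10]\[C:8](=[CH2:4])c1ccncc1`? C9-C3 rises to a double bond, C10-C1 rises to a double bond, and C4-C8 rises to a double bond. C1-C9 drops to a single bond, and C8-C10 drops to a single bond. C3 and C4 are now terminal methylene ends, each bonded to one carbon and two hydrogens.

Counted from the reactant at its lowest located minimum: electronic energies, gas phase, geometries from B3LYP-D3(BJ)/def2-SVP throughout. This step's barrier is 23.4 kcal/mol at B3LYP-D3(BJ)/def2-SVP and 39.7 kcal/mol at ωB97M-V/def2-TZVP: it moves by +16.3 kcal/mol. That move has a median of +16.9 kcal/mol in its class (137 steps computed alike) and runs from +16.2 kcal/mol to +17.3 kcal/mol in eight of ten: this step lies inside that span. For a next step computed alike expect the barrier at ωB97M-V/def2-TZVP within 0.7 kcal/mol of its barrier at B3LYP-D3(BJ)/def2-SVP plus the class's median: the sum lay that near in eight of ten or more of the steps counted. By themselves this step's two barriers differ by 16.3 kcal/mol; the class's median added gives a sum of 40.3 kcal/mol, 0.6 kcal/mol away: within the allowance. This step is one of the 137 steps counted.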